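`C[CH:2]=[CH2:6].NC(=O)C[CH:1]=O`

C2-C1 and C6-H1 have to be made and C1-H1 broken in the step `C[CH:2]=[CH2:6].NC(=O)C[CH:1]=O>>C[CH:2]([C:1](=O)CC(N)=O)[CH3:6]`: what is its barrier in two kinds of calculation, and where does it stand among steps of its like?

The class of this step gathers steps that start from two molecules, drawn from a public data set and recomputed alike, in each of which, as here, a carbon-carbon bond forms, a carbon-hydrogen bond forms, a carbon-hydrogen bond breaks and a carbon-carbon double bond becomes a single bond. For the class it counts which bonds change and which of them share an atom, nothing else in the molecules; no member has more than 10 non-hydrogen atoms.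

One molecule is propene: C2 is the inner alkene carbon, bearing the methyl group and one hydrogen, and C6 is the methylene end. The other molecule is an aldehyde: C1 carries the carbonyl oxygen, the hydrogen H1 and a methylene group, and that methylene group links it to a primary amide group. C1-H1 breaks and H1 passes to C6, where C6-H1 forms. C1 binds to the inner alkene carbon, where C2-C1 forms. C2-C6 drops to a single bond. At the saddle point, C1, C2, C6 and H1 form a ring of four atoms. The product is a ketone: C1 now joins C2 and the methylene group, and C2 is a branching carbon bearing two methyl groups, one of them C6 with the former H1, and one hydrogen.

Both barriers are electronic energies in the gas phase, counted from the separated molecules, on geometries from B3LYP-D3(BJ)/def2-SVP. This step's barrier is 45.2 kcal/mol at B3LYP-D3(BJ)/def2-SVP and 47.6 kcal/mol at ωB97M-V/def2-TZVP: it moves by +2.4 kcal/mol. The class's own record, 86 steps computed alike: a median move of +3.6 kcal/mol, eight of ten from +1.1 kcal/mol to +5.8 kcal/mol: this step lies inside that span. In eight of ten or more of these steps the class's median, added to the barrier at B3LYP-D3(BJ)/def2-SVP, gave the barrier at ωB97M-V/def2-TZVP to within 2.5 kcal/mol: on a next step of the class computed alike allow for that much. Taken as it is, this step's barrier at B3LYP-D3(BJ)/def2-SVP misses the one at ωB97M-V/def2-TZVP by 2.4 kcal/mol; the class's median added gives a sum of 48.8 kcal/mol, 1.2 kcal/mol away: within the allowance. The 86 steps counted include this step.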